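Take the drawing, `[N-:4]=[N+:6]=[O:7].FC(F)(F)OC[C:2]#[CH:3]>>FC(F)(F)OC[c:2]1[o:7][n:6][n:4][cH:3]1`, and read off which groups sit on or next to the reacting atoms. As drawn, from left to right, this step is a 1,3-dipolar cycloaddition of nitrous oxide to an alkyne.

What do you have on the left? One molecule is `[N-:4]=[N+:6]=[O:7]`, a chain of three atoms, N4, N6 and O7, drawn with a formal negative charge on N4 and a formal positive charge on N6. N4 and O7 are the two ends of that chain, and neither carries any further group. The other molecule is `FC(F)(F)OC[C:2]#[CH:3]`, where C2 and C3 share the triple bond. What sits on those two carbons? C3 carries one hydrogen; C2 carries a methylene group, whose oxygen bears a trifluoromethyl group.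

And on the right? You find `FC(F)(F)OC[c:2]1[o:7][n:6][n:4][cH:3]1`, a ring of five atoms in which the side chain stands on C2, next to O7, and the hydrogen stands on C3, next to N4. Which bonds are new? Two bonds form: O7-C2 and N4-C3. Which are gone? The carbon-carbon triple bond is gone, though its two carbons stay joined, and the product is drawn free of formal charges.

All energies are electronic energies in the gas phase; each reaction energy is taken between the separate, relaxed molecules of the two sides; the two levels differ in how the energy is computed, not in the structures: the geometries are those of B3LYP-D3(BJ)/def2-SVP. This step's reaction energy is -41.9 kcal/mol at B3LYP/def2-SVP and -45.7 kcal/mol at B3LYP-D3(BJ)/def2-SVP: the reaction energy shifts by -3.8 kcal/mol. For this class (119 counted steps), the median shift is -4.3 kcal/mol and eight of ten fall between -6.0 kcal/mol and -3.9 kcal/mol; among those counted, this step lies over that span. As to a further step of the class, the reaction energy at B3LYP-D3(BJ)/def2-SVP is estimated as the one at B3LYP/def2-SVP less 4.3 kcal/mol; 1.7 kcal/mol is the margin, that span's farthest reach from its median; the margin tells how well the one level can stand in for the other in this class, not how accurate either is. Applied to this step, the rule turns -41.9 kcal/mol into -46.2 kcal/mol (less 4.3 kcal/mol); the calculation at B3LYP-D3(BJ)/def2-SVP has -45.7 kcal/mol, a gap of 0.5 kcal/mol, inside the margin; the rule aside, 3.8 kcal/mol separates the value at B3LYP/def2-SVP from the value at B3LYP-D3(BJ)/def2-SVP; since the margin is the span's longer side, a step beyond the end nearer the median can still lie inside it.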